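Student: This step has one saddle point but two quoted barriers; how far apart are they, and what margin do I keep for a further step?

Tutor: Read the groups at the reacting atoms off the drawing: `C/[CH:8]=[CH:9]\[CH:6]=[CH2:2].O=C[CH:4]=[CH2:5]>>C[C@H:8]1[CH:9]=[CH:6][CH2:2][CH2:5][C@H:4]1C=O`. As drawn, from left to right, this step is a Diels-Alder reaction. The diene is a chain of five carbons with two double bonds, C2-C6 and C9-C8. C2 is a bare methylene end, and C8 carries a methyl group, which stands cis to C6 across C9-C8. The dienophile has one double bond, C5-C4, with a methylene end at C5 and a formyl group on C4. Two bonds form: C2-C5 and C8-C4. C6-C9 rises to a double bond, C2-C6 drops to a single bond, C9-C8 drops to a single bond, and C5-C4 drops to a single bond. The product is a six-membered carbon ring in which C8 now bears the methyl group and C4, its ring neighbour, the formyl group. The transition state in question is exo, with the formyl group s-cis to the C5-C4 double bond.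

One level throughout, B3LYP-D3(BJ)/def2-SVP, geometries and harmonic frequencies included; 298.15 K, ideal gases at 1 atm each; in this class two molecules meet at the saddle point; each barrier is taken from the separated molecules. To the electronic barrier are added the changes in zero-point energy and thermal enthalpy and the entropy term, which is minus the temperature times the change in entropy. This step's barrier goes from 14.5 kcal/mol in electronic energy to 29.9 kcal/mol in free energy: by +15.4 kcal/mol. +14.2 kcal/mol is the entropy term by itself: where two molecules moved and turned freely, one unit does so at the saddle point, and the rest has become vibration. 3,917 of this class's steps give a median correction of +15.0 kcal/mol; their middle four fifths span +14.2 kcal/mol to +15.8 kcal/mol; the step told here lies inside that range. To estimate a further step of this class, add 15.0 kcal/mol to its electronic barrier and expect to be within 0.8 kcal/mol, as for at least four in five counted steps. 14.5 kcal/mol plus 15.0 kcal/mol makes 29.5 kcal/mol; computed: 29.9 kcal/mol; the gap, 0.4 kcal/mol, lies inside the margin. On the same geometries the more reliable ωB97M-V/def2-TZVP gives this step an electronic barrier of 22.9 kcal/mol.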